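The forecaster saw the structures, the bonds that change, the level, the medium and the question put to it; it saw no number of the calculation, neither an energy nor a distance nor a charge. The step as drawn is `[CH:3]#[N+:6][NH-:1].CC(=O)c1ccc(C[C:5]#[CH:7])cc1>>CC(=O)c1ccc(C[c:5]2[cH:3][n:6][nH:1][cH:7]2)cc1`. The step drawn here, read from left to right, is a 1,3-dipolar cycloaddition of a nitrile imine to an alkyne. Partner A is `[CH:3]#[N+:6][NH-:1]`, which bears N1, C3 and N6, and partner B is `[CH:7]#[C:5]Cc1ccc(C(C)=O)cc1`, which bears C5 and C7.

In partner A a chain of three atoms runs from C3 through N6 to N1. C3 carries one hydrogen and a triple bond to N6, N6 bears a formal positive charge, and N1 carries one hydrogen and a formal negative charge. In partner B, C5 and C7 share a triple bond. C7 is the terminal carbon with its hydrogen, and C5 carries a methylene group that links it to a benzene ring with an acetyl group in the para position. On the right of the arrow, C3, N6, N1, C7 and C5 make up one five-membered ring, three of its atoms from partner A and two from partner B. The hydrogens on C3, N1 and C7 stay on those atoms, and the methylene group and the acetyl-bearing benzene ring appear unchanged on both sides. Two bonds form: C3-C5 forms between one end of the chain and the substituted alkyne carbon, and N1-C7 forms between the other end and the terminal alkyne carbon.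

The forecaster reasoned that a dipole unsubstituted at both ends would be highly reactive. It judged that the benzyl group on C5 would be a weak donor. The acetyl group on the distant ring was thought to reach the reacting carbons hardly at all. The alkyne should therefore be only mildly activated. A dipole that reactive should keep the barrier above the complex of the partners down. The forecaster argued that the pi bonds of the alkyne would be only slightly perturbed at the saddle point. It concluded that the transition state would lie early. Both new bonds should still be long there. The forecaster expected the methylene group beside C3-C5 to keep that bond a bit longer. It expected N1-C7 to be comparatively advanced at its hydrogen-bearing terminus. The forecaster reasoned that these influences would leave the two distances close to each other.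

The calculation starts from the separate molecules and their frontier orbitals. Partner A has the HOMO of partner A at -6.5 eV at B3LYP-D3(BJ)/def2-SVP and the LUMO of partner A at -0.7 eV at B3LYP-D3(BJ)/def2-SVP. Partner B has the HOMO of partner B at -6.9 eV at B3LYP-D3(BJ)/def2-SVP and the LUMO of partner B at -1.7 eV at B3LYP-D3(BJ)/def2-SVP. The gap from the HOMO of partner A to the LUMO of partner B at B3LYP-D3(BJ)/def2-SVP, 4.9 eV, is smaller than the gap from the HOMO of partner B to the LUMO of partner A at B3LYP-D3(BJ)/def2-SVP, 6.2 eV.

The geometry of the saddle point is the next question. The optimised structure has a C3-C5 distance of 2.32 Å at the transition state. The forecast of 2.29 Å for C3-C5 is 0.03 Å shorter than the calculated value and counts as a hit. At the nitrogen end of the chain stands an N1-C7 distance of 2.40 Å, and the forecast of 2.31 Å for N1-C7 is 0.09 Å shorter than the calculated value and counts as a hit. For scale, the finished ring has a C3-C5 distance of 1.42 Å at the product end of the path and an N1-C7 distance of 1.36 Å.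

Distances are one measure of how far the atoms have come; bond orders and charges are a second. By bond order is meant the Wiberg bond order in the IAO basis, by charge the IAO charge, at B3LYP-D3(BJ)/def2-SVP. The bond order of C3-C5 at the transition state, 0.24, and that of N1-C7, 0.22, are about the same. The bonds already present in the partners show an N6-N1 bond order of 1.49 at the transition state, a C3-N6 bond order of 2.14 and a C5-C7 bond order of 2.63. The four atoms that receive new bonds can be read one at a time, each beside its starting value. At the carbon end of the chain the calculation places -0.23 e on C3 at the reactant end of the path and -0.14 e on C3 at the transition state. At the nitrogen end stand -0.40 e on N1 at the reactant end of the path and -0.35 e on N1 at the transition state. The substituted alkyne carbon has -0.02 e on C5 at the reactant end of the path and -0.06 e on C5 at the transition state. The terminal alkyne carbon has -0.23 e on C7 at the reactant end of the path and -0.22 e on C7 at the transition state.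

Progress along the path comes next. C3-C5 stands at 18% of its change in bond order, and N1-C7 stands at 17% of its change in bond order. C3-C5 and N1-C7 are about equally far along at the transition state, with a synchronicity of 0.97 at the transition state. On average the two forming bonds stand at 17% of their change in bond order at the transition state. The path runs in one stage. The blind forecast that the transition state would be early holds: this is an early transition state.

The energies remain. Unless something else is named, barriers are counted from the complex of the two partners and given in electronic energy, in the gas phase, at PBE0-D3(BJ)/def2-TZVP//B3LYP-D3(BJ)/def2-SVP. Across the whole step the calculation gives a reaction energy of -107.6 kcal/mol between the minima at the two ends of the path, in electronic energy at PBE0-D3(BJ)/def2-TZVP//B3LYP-D3(BJ)/def2-SVP in the gas phase. The climb to the saddle point comes to a barrier of 13.4 kcal/mol above the complex of the two partners, in electronic energy at PBE0-D3(BJ)/def2-TZVP//B3LYP-D3(BJ)/def2-SVP in the gas phase. The blind forecast of 12.5 kcal/mol for the barrier in electronic energy above the complex of the two partners at PBE0-D3(BJ)/def2-TZVP//B3LYP-D3(BJ)/def2-SVP in the gas phase lies 0.9 kcal/mol under the calculated value and counts as a hit. PBE0-D3(BJ)/def2-TZVP puts this step's reaction energy too low: on the same geometries ωB97M-V/def2-TZVP gives -104.4 kcal/mol.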